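Bonds first, read straight off the step: `[CuH:5]<-1<-2(<-[CH2:3]=[CH:2]2CNc2nc(ns2)NC(=O)Nc2ccc(Br)cc2)<-[P:4](CC[P]1(C(C)C)C(C)C)(C(C)C)C(C)C>>[Cu:5]<-1([C@H:2](CNc2snc(n2)NC(=O)Nc2ccc(Br)cc2)[CH3:3])<-[P](CC[P:4]1(C(C)C)C(C)C)(C(C)C)C(C)C`. As the drawing has it, C3-H5 forms while Cu5-H5 and Cu5-C3 break. What happens here is an insertion of an alkene into a copper-hydrogen bond that leaves copper on the inner carbon. Before going further, I need the convention for reading the drawing. Arrows in the drawing mark atoms through which ligands lend electrons to the metal, and neighbouring carbons with arrows are held side-on as one unit. Read that way, Cu5 carries H5, the C2-C3 alkene as a side-on unit, and the phosphorus atom P4 together with its partner phosphorus. The ligands on Cu5 at the start include bis(diisopropylphosphino)ethane. Isopropyl groups fill the remaining places on both phosphorus atoms, and an ethane bridge joins them into a ring through Cu5. C3 is the bare methylene end of the alkene. C2 carries a side chain that holds an aromatic ring of sulfur and nitrogen and ends in a bromophenyl urea. At the end, C3 is a methyl group and C2 is a stereocentre attached to Cu5, and the side chain keeps all its connections. The atoms to watch are H5, C2, C3 and Cu5.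

The drawing leaves some things open. Which way round does the hydrogen add across the alkene? The drawing set the direction of addition, the calculation did not choose it, and the direction that puts Cu5 on C3 is not covered here. Could the hydride go for some other group on the molecule, the urea for instance, before it reaches the alkene? Whether the hydride would take another group of the molecule first was not examined. And what about the spin state? All three points were calculated with paired spins, as a singlet.

The energies and geometries are those of OrbMol v2 (a neural network potential); OrbMol v2 was fitted to ωB97M-V/def2-TZVPD, and a small network trained at that level on similar steps corrected geometries and energies alike.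

Now the shape, following H5 as it leaves the metal. Cu5-H5 passes from 1.59 Å at the start to 1.62 Å at the saddle point. On the receiving side, C3-H5 goes from 1.65 Å at the transition state to 1.09 Å at the end. Next comes the alkene unit. C2-C3 comes to 1.43 Å in the transition state, against 1.37 Å at the start and 1.53 Å at the end. Then the contact that gets released. Cu5-C3 passes from 2.12 Å through 2.09 Å at the saddle point to 2.99 Å. The last lengths to note are those around the metal at the finish. Cu5-C2 is 2.01 Å at the end, and Cu5-P4 goes from 2.25 Å at the transition state to 2.30 Å at the end.

Now for the energies.

Counting starts at the starting form, in gas-phase electronic energy. The step opens with a climb of 10.1 kcal/mol to the saddle point. The path was followed from one initial conformer. The end lies 18.8 kcal/mol below the start. The same saddle point gives an activation barrier of 28.9 kcal/mol for the way back. The electronic energies contain no zero-point energy, and a hydrogen moves in this step.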